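`CCO[C@@H:1]1[C:4](=O)[CH:2]=[C:3]1OC>>CCO/[CH:1]=[C:3](/OC)[CH:2]=[C:4]=O`

`CO[C:3]1=[CH:2][C:4](=O)[C@@H:1]1CC#N>>CO/[C:3]([CH:2]=[C:4]=O)=[CH:1]/CC#N`

Read from left to right, both reactions drawn here are of one class: each is an electrocyclic ring opening of a cyclobutenone to a vinylketene.

Same in both: the reactant is a cyclobutenone, a four-membered all-carbon ring. Going round it, C1 is bonded to C4, C4 to C2, C2 to C3 and C3 back to C1. C4 carries the ketone oxygen, C2 and C3 share the ring double bond, C2 has one hydrogen, and C3 carries a methoxy group. C1 has one hydrogen plus the group that varies. The bond changes are the same in both as well. C4-C1 breaks, and no new bond joins atoms that were apart. C2-C3 drops to a single bond, C3-C1 rises to a double bond, and C4-C2 rises to a double bond. The one change sits on C1, an atom of the breaking bond: the ethoxy member has an ethoxy group there, attached through its oxygen, and the cyanomethyl member has a cyanomethyl group, attached through its methylene carbon and ending in the cyano group. Each product is an open chain: C4 is now the central carbon of a ketene, bonded to its oxygen and to C2, and the double bond between C1 and C3 carries the varied group at C1 and the methoxy group at C3.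

Electronic energy and the gas phase apply to every barrier here; either member's barrier starts from the reactant at its lowest located minimum; a gap is called only where it is larger than 1.0 kcal/mol; the geometries come from B3LYP-D3(BJ)/def2-SVP for both levels. At B3LYP-D3(BJ)/def2-SVP one finds a barrier of 31.8 kcal/mol for the ethoxy member and of 27.2 kcal/mol for the cyanomethyl member: the two lie 4.6 kcal/mol apart, and the cyanomethyl member has the lower barrier. The ethoxy member's barrier stands at 34.8 kcal/mol and the cyanomethyl member's at 30.3 kcal/mol at ωB97M-V/def2-TZVP; the gap is 4.5 kcal/mol, and the lower barrier is the cyanomethyl member's. With the change of level the ethoxy member's barrier moves by +3.0 kcal/mol and the cyanomethyl member's by +3.1 kcal/mol: the gap (the cyanomethyl member's barrier less the ethoxy member's) goes from -4.6 kcal/mol to -4.5 kcal/mol and so moves by 0.1 kcal/mol. For the 350 pairs counted in this class, which 307 reactions make up, barriers move by 3.1 kcal/mol in the median, gaps by 0.5 kcal/mol, each taken without its sign; in eight of ten pairs the gap moves by 0.9 kcal/mol at most; of the 237 pairs whose gap is called at B3LYP-D3(BJ)/def2-SVP, the order at ωB97M-V/def2-TZVP is the same in 192, the reverse in none and too close to call in 45; this pair is among those counted. With a further pair of the class in view, the gap at ωB97M-V/def2-TZVP is estimated as the gap at B3LYP-D3(BJ)/def2-SVP, plus or minus 0.9 kcal/mol in eight cases of ten; a single barrier is another matter: its median move, 3.1 kcal/mol, is at least twice the gap's, 0.5 kcal/mol; the 0.9 kcal/mol comes from the spread of the gaps' moves and says nothing of the error of either level. With 0.1 kcal/mol, the move of this pair's gap lies within the allowance of 0.9 kcal/mol; the pair's order holds: the cyanomethyl member has the lower barrier at B3LYP-D3(BJ)/def2-SVP and at ωB97M-V/def2-TZVP.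

How often such an estimate holds was counted on some computed cases of the class; for further cases it may hold less often.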